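The reactant `[H]/N=[C:2](\C)[CH:8](O)[C:3]([NH2:6])=[O:5]` is an open chain in which C8 carries a hydroxyl group and one hydrogen and links two carbons: C2, an imine carbon that also bears a methyl group, and C3, the carbonyl carbon of a primary amide, with O5 as its oxygen and N6 as its nitrogen. With labels, the reaction as drawn is `[H]/N=[C:2](\C)[CH:8](O)[C:3](=[O:5])[NH2:6]>>O[CH:8]=[C:3]=[O:5].[H]/N=[C:2](\C)[NH2:6]`. The class of this step gathers steps that start from one molecule, drawn from two public data sets and recomputed at one level, in each of which, as here, a carbon-nitrogen bond forms, a carbon-carbon bond breaks, a carbon-nitrogen bond breaks and a carbon-carbon single bond becomes a double bond. The sorting looks at the changing bonds and at which of them share an atom, at nothing beyond in the molecule; the members hold up to 10 non-hydrogen atoms. N6 bears two hydrogens, and C8 and C3 stand between it and C2 along the chain. In this one step the C2-N6 bond forms, the C8-C2 bond breaks and the C3-N6 bond breaks, and C8-C3 rises to a double bond. At the saddle point C2, C8, C3 and N6 form a ring of four atoms, and O5 lies outside it. One molecule gives two. The first product, `[O:5]=[C:3]=[CH:8]O`, is hydroxyketene: C3 now bears double bonds to both C8 and O5, and C8 bears the hydroxyl group and one hydrogen. The second, `[H]/N=[C:2](\C)[NH2:6]`, is acetamidine: C2 now bears N6 as an amino group, beside the imine nitrogen and the methyl group. B3LYP-D3(BJ)/def2-SVP for energies, geometries and harmonic frequencies alike, an ideal gas at 298.15 K and 1 atm; in this class one molecule passes through the saddle point, and barriers count from the minimum at the reactant end of the path. To reach a free energy of activation the electronic barrier is corrected for zero-point energy, for thermal enthalpy and, through minus the temperature times its change, for entropy. This step's barrier: 76.0 kcal/mol in electronic energy, 74.3 kcal/mol in free energy; the correction is -1.7 kcal/mol. Among 387 steps of this class the correction runs from -3.4 kcal/mol to -0.8 kcal/mol in four cases of five, with -1.9 kcal/mol as its median; the step told here lies inside that range. Taking 1.9 kcal/mol off the electronic barrier of each of these steps gave the one in free energy to within 1.5 kcal/mol in at least four cases in five: the margin to keep. Checked on this step itself: 74.1 kcal/mol from the rule, 74.3 kcal/mol from the calculation, a distance of 0.2 kcal/mol, inside the margin.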